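Student: How high is the barrier when these two molecules join into one ring system, and what does the transition state look like?

Let us begin with what a forecaster had in hand before any number existed. It saw the two drawn structures, the list of bonds that change, the level of theory and the medium. It saw no energy, no length and no bond order. To fix the names, partner A is `[CH2:4]=[CH:8]/[CH:6]=[CH:1]\Cl`, which bears C1, C4, C6 and C8, and partner B is `O=C1C=CC(=O)[C:7](F)=[CH:3]1`, which bears C3 and C7. In partner A the chlorine stands on C1, and the chain runs from C1 through C6 and C8 to the methylene end C4. In partner B the fluorine stands on C7, and its neighbour C3 carries a hydrogen; both carbons belong to a six-membered ring with two carbonyl groups. The whole change is `Cl/[CH:1]=[CH:6]\[CH:8]=[CH2:4].O=C1C=CC(=O)[CH:3]=[C:7]1F>>O=C1C=CC(=O)[C@@H:3]2[CH2:4][CH:8]=[CH:6][C@@H:1](Cl)[C@:7]12F`. Two bonds form, C4-C3 and C1-C7, so a new six-membered ring closes onto the old one. The bonds C4-C8, C6-C1 and C3-C7 each drop to a single bond, and C8-C6 rises to a double bond.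

Now the reasoning from the structures alone. The forecaster reasoned that partner A would donate electron density into partner B, and that the two new bonds should not form evenly. It thought that the chlorine on C1 would push density toward C4 and make C4 the more nucleophilic end. In the forecaster's view the fluorine on C7 would shift the electrophilic character of partner B onto C3. The forecaster concluded that C4-C3 should be the shorter contact at the transition state. It expected C1-C7 to stay long, since that bond, between the two halogen-bearing positions, would have to create a quaternary carbon. For the barrier, the forecaster argued that the cis chlorine would twist partner A in its reactive shape and cost energy on the way up. It also thought that the fluorine would retard bond formation at its own carbon. The forecaster judged that the transition state should be early, since the new bonds would still be long and the energy release of ring formation would still lie ahead.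

Then the calculation, starting with geometry. The reacting atoms form a ring of six atoms at the saddle point, in the endo arrangement, and the path runs in one stage. The optimised saddle point has a C4-C3 distance of 2.09 Å at the transition state. On that contact, the forecast of 2.15 Å for C4-C3 is 0.06 Å longer than the calculated value and counts as a hit. The other forming bond shows a C1-C7 distance of 2.38 Å. The forecast of 2.55 Å for C1-C7 is 0.17 Å longer than the calculated value.

How far have the bonds come at this point? A convention is needed here: charges are IAO charges and bond orders are Wiberg bond orders in the IAO basis, at B3LYP-D3(BJ)/def2-SVP. On that scale C4-C3 stands at 46% of its change in bond order at the transition state, and C1-C7 stands at 29% of its change in bond order. For the pair, the two forming bonds have made 37% of their change in bond order on average. As to the position of the saddle point on the path, the blind forecast that the transition state would be early holds: this is an early transition state. Electron density has also moved between the two molecules: partner A has given up 0.16 e of charge at the transition state.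

That leaves your question about the height. For every energy here, energies are given in electronic energy at ωB97M-V/def2-TZVP//B3LYP-D3(BJ)/def2-SVP in the gas phase, unless something else is named, and a barrier is counted from the separated molecules. The product side comes with a reaction energy in electronic energy between the separate, relaxed molecules of the two sides at ωB97M-V/def2-TZVP//B3LYP-D3(BJ)/def2-SVP in the gas phase that comes to -43.4 kcal/mol. The climb to the saddle point comes out as a barrier of 22.9 kcal/mol in electronic energy above the separated molecules at ωB97M-V/def2-TZVP//B3LYP-D3(BJ)/def2-SVP in the gas phase. Set against that number, the blind forecast of 19.0 kcal/mol for the barrier in electronic energy above the separated molecules at ωB97M-V/def2-TZVP//B3LYP-D3(BJ)/def2-SVP in the gas phase lies 3.9 kcal/mol under the calculated value.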